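Which bonds change in the reaction `C[N:1](C)[CH2:9]C.N/[CH:7]=[CH:4]\O>>C[N:1](C)[C@H:7](N)[C@H:4](O)[CH2:9]C`, in what sequence, and how high is the barrier?

C9 is the methylene carbon of the ethyl group on N1, and N1 also bears two methyl groups. C7 bears an amino group, C4 bears a hydroxy group, and the two are joined by the double bond. Two bonds form, C9-C4 and N1-C7, while C9-N1 breaks and C4-C7 drops to a single bond. In the drawn product, C7 carries both N1 and the amino group, and C4 carries the hydroxy group and C9. The reacting atoms form a ring of four atoms at the transition state.

The forecaster reasoned that C4 would be the carbon best able to act as a nucleophile and that C9 would be the only electrophilic centre. It expected C4 to attack C9 as C9-N1 stretches, so C9-C4 should change before C9-N1. The forecaster judged that the path would run in one stage because the ion pair from full ethyl transfer would be too unstable to be an intermediate. The forecaster reasoned that the transition state should be central because C9-N1 must be largely broken before C4 gains much. It argued that a strong sigma bond to nitrogen must be broken while the pi bond is consumed, and that the barrier would carry this cost.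

Throughout, energies are given in electronic energy at B3LYP-D3(BJ)/def2-SVP in the gas phase, unless something else is named, and a barrier is counted from the complex of the two partners. Bond orders are Wiberg bond orders in the IAO basis and charges are IAO charges.

Look at N1, C7, C9 and C4 on the climb: 49% into the stretch of the path in which the bonds change, the electronic energy at B3LYP-D3(BJ)/def2-SVP in the gas phase stands at 85.6 kcal/mol above the complex of the two partners; C9-C4 is 2.52 Å long (bond order 0.22), N1-C7 is 1.57 Å long (0.80), C9-N1 is 1.86 Å long (0.64).

Where does the transition state lie? The transition state comes at 57% of the stretch of the path in which the bonds change. The blind forecast that the transition state would be central holds: judged by how far the bond changes have come at the transition state, 58% on average (under 40% early, over 60% late), the transition state is central; the per cent of the stretch says where it lies on the way, which is another measure.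

How high is the barrier? The calculation gives a barrier of 89.9 kcal/mol in electronic energy above the complex of the two partners at ωB97M-V/def2-TZVP//B3LYP-D3(BJ)/def2-SVP in the gas phase. The path itself has a barrier of 87.6 kcal/mol in electronic energy above the complex of the two partners at B3LYP-D3(BJ)/def2-SVP in the gas phase. The blind forecast of 45.0 kcal/mol for the barrier in electronic energy above the complex of the two partners at B3LYP-D3(BJ)/def2-SVP in the gas phase lies 42.6 kcal/mol under the calculated value.

Do the bonds change together or one after the other? Along the path C9-C4 lags behind N1-C7, and along the path C9-N1 lags behind N1-C7. N1-C7 reaches half of its change at 24% of the stretch of the path in which the bonds change. On the sequence of the two bonds at C9, the blind forecast that C9-C4 would change before C9-N1 along the path has the numbers leaning against it: they put C9-N1 ahead, though not by enough on every measure for a firm call.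

Beyond the saddle point, the bonds to C9 are the ones to watch: 74% into the stretch of the path in which the bonds change, the electronic energy at B3LYP-D3(BJ)/def2-SVP in the gas phase stands at 78.4 kcal/mol above the complex of the two partners; C9-C4 is 2.34 Å long (bond order 0.65), N1-C7 is 1.47 Å long (0.93), C9-N1 is 2.18 Å long (0.19).

The point at 74% of that stretch is not the path's end: its energy stands 95.8 kcal/mol above the minimum at the product end of the path. The step has a reaction energy of -17.4 kcal/mol in electronic energy between the minima at the two ends of the path at B3LYP-D3(BJ)/def2-SVP in the gas phase. The blind forecast that the path would run in one stage holds: the path has a single stage.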